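`C/[N+:6]([CH2-:8])=[CH:1]\c1ccc(F)cc1.C[CH:2]=[CH2:7]`

The bonds to be made are C1-C2 and C8-C7, in this reaction as drawn: `C/[N+:6]([CH2-:8])=[CH:1]\c1ccc(F)cc1.C[CH:2]=[CH2:7]>>C[N:6]1[CH2:8][CH2:7][C@H:2](C)[C@H:1]1c1ccc(F)cc1`. The step drawn here, read from left to right, is a 1,3-dipolar cycloaddition of an azomethine ylide to an alkene.

The left side holds two molecules. One of them, `C/[N+:6]([CH2-:8])=[CH:1]\c1ccc(F)cc1`, is an open chain through C1, N6 and C8, with a formal positive charge on N6 and a formal negative charge on C8, its methylene end. C1-N6 is drawn as a double bond. C1 carries a para-fluorophenyl group, and N6 carries a methyl group. The other molecule, `C[CH:2]=[CH2:7]`, is propene, with C2-C7 as its double bond. C2 carries a methyl group, and C7 is the methylene end of the alkene.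

The right side holds one molecule, `C[N:6]1[CH2:8][CH2:7][C@H:2](C)[C@H:1]1c1ccc(F)cc1`, a pyrrolidine with no formal charges. Its five-membered ring runs through N6, C8, C7, C2 and C1. The new bond C8-C7 joins the two methylene ends. The new bond C1-C2 joins the carbon bearing the aryl group to the carbon bearing the methyl group of propene. In the same step, C1-N6 drops to a single bond and C2-C7 drops to a single bond. Two bonds form, and none is drawn as breaking. C1 and C2 are stereocentres in the product, each with its configuration drawn.

A reaction energy here is the product side's energy less the reactant side's, taken between the separate, relaxed molecules of the two sides; everything here is at B3LYP-D3(BJ)/def2-SVP in the gas phase, the geometries and harmonic frequencies too; throughout this class two molecules become one. This step has an electronic reaction energy of -68.1 kcal/mol; with zero-point energy it stands at -62.6 kcal/mol: a correction of +5.5 kcal/mol. Every vibration keeps some energy even at absolute zero, its zero-point energy; two molecules end as one, so free motion has turned into further vibrations, and the product side holds more zero-point energy. Over 22,029 computed steps of every class in which two molecules become one (up to 28 non-hydrogen atoms), around a median of +4.5 kcal/mol, four in five of the corrections lie from +3.4 kcal/mol to +5.6 kcal/mol; a step of an unknown class can go by this: add 4.5 kcal/mol to its electronic reaction energy, give or take 1.1 kcal/mol. That margin comes from the classes counted, most of them cycloadditions, and holds less often outside them. Counting this class alone, 449 steps give a median correction of +5.2 kcal/mol, four in five between +4.6 kcal/mol and +6.3 kcal/mol; the step told here stands inside that range. On a further step of the class the estimate of the reaction energy with zero-point energy is its electronic reaction energy plus 5.2 kcal/mol, give or take 1.1 kcal/mol, as far as that range reaches from the median; both margins are on the correction between the two kinds of energy, neither on the level's own error. Here the rule by the count of molecules yields -63.6 kcal/mol and the calculation -62.6 kcal/mol: a gap of 1.0 kcal/mol, inside that rule's margin of 1.1 kcal/mol. The class's rule yields -68.1 kcal/mol plus 5.2 kcal/mol, that is -62.9 kcal/mol, and leaves 0.3 kcal/mol to the computed -62.6 kcal/mol: inside the class's margin of 1.1 kcal/mol; on this step the class's rule is the closer of the two. This step's electronic reaction energy is better taken from ωB97M-V/def2-TZVP, which on the same geometries gives -76.5 kcal/mol.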